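We start with the groups around the reacting atoms in `CC[N+:1](=[CH2:4])[O-:5].C[C:7](C)=[CH2:2]>>CC[N:1]1[CH2:4][CH2:2][C:7](C)(C)[O:5]1`. N1 carries an ethyl group and the formal positive charge, O5 carries the formal negative charge, and C4 is a methylene end. On the other partner, C2 is a methylene end too, and C7 carries two methyl groups. Two bonds form, C4-C2 and O5-C7, and the product holds a ring of five atoms. C4-N1 drops to a single bond, and C2-C7 drops to a single bond.

As drawn, from left to right, this step is a 1,3-dipolar cycloaddition of a nitrone to an alkene.

What height and what energy change should we pencil in from these drawings alone? The forecaster mistakenly expected the two methyl groups on C7 to raise the energy of the alkene slightly; they raise its HOMO but stabilize the alkene itself. The forecaster reasoned that the supposed rise in the alkene's energy would help. It reasoned that the same groups would also add a cost at the transition state. The forecaster judged that the two effects would roughly cancel. The forecaster expected the step to release energy because a carbon-carbon pi bond and the pi system of the nitrone would give way to two sigma bonds. It thought that the fully substituted carbon C7 would add extra stabilization.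

Now we need a convention for the energies on the board: unless the sentence names something else, read every energy as electronic energy at ωB97M-V/def2-TZVP on geometries from B3LYP-D3(BJ)/def2-SVP in the gas phase and every barrier as measured from the separated molecules. The calculation starts us at a barrier that comes to 13.7 kcal/mol in electronic energy above the separated molecules at ωB97M-V/def2-TZVP//B3LYP-D3(BJ)/def2-SVP in the gas phase. On the height of this climb, the blind forecast of 17.0 kcal/mol for the barrier in electronic energy above the separated molecules at ωB97M-V/def2-TZVP//B3LYP-D3(BJ)/def2-SVP in the gas phase turned out 3.3 kcal/mol too high.

From here we walk through the kinds of energy for this one saddle point. The zero-point term brings us to a barrier that comes to 15.0 kcal/mol in electronic energy with zero-point energy above the separated molecules at ωB97M-V/def2-TZVP//B3LYP-D3(BJ)/def2-SVP in the gas phase. By the enthalpy of activation we mean the heat content of the saddle point minus that of the separated molecules, with vibrational and thermal terms included. The barrier, counted from the separated molecules, moves by 0.7 kcal/mol when enthalpy takes the place of electronic energy at B3LYP-D3(BJ)/def2-SVP in the gas phase: the two values count as about the same.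

Free energy comes next, and here we meet a barrier that comes to 27.2 kcal/mol in free energy (harmonic, 1 atm) above the separated molecules at ωB97M-V/def2-TZVP//B3LYP-D3(BJ)/def2-SVP in the gas phase. The treatment of the low modes then gives us a barrier that comes to 27.6 kcal/mol in free energy (low modes after Grimme, 1 atm) above the separated molecules at ωB97M-V/def2-TZVP//B3LYP-D3(BJ)/def2-SVP in the gas phase. With the other standard state we write down a barrier that comes to 25.3 kcal/mol in free energy (harmonic, 1 M) above the separated molecules at ωB97M-V/def2-TZVP//B3LYP-D3(BJ)/def2-SVP in the gas phase. Both choices at once leave us with a barrier that comes to 25.7 kcal/mol in free energy (low modes after Grimme, 1 M) above the separated molecules at ωB97M-V/def2-TZVP//B3LYP-D3(BJ)/def2-SVP in the gas phase.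

Let us now look at where the step leads. The path ends with a -29.9 kcal/mol reaction energy in electronic energy between the minima at the two ends of the path at ωB97M-V/def2-TZVP//B3LYP-D3(BJ)/def2-SVP in the gas phase. The same path also carries a -24.4 kcal/mol reaction energy in electronic energy between the minima at the two ends of the path at B3LYP-D3(BJ)/def2-SVP in the gas phase. The two sides show a -36.8 kcal/mol reaction energy in electronic energy between the separate, relaxed molecules of the two sides at ωB97M-V/def2-TZVP//B3LYP-D3(BJ)/def2-SVP in the gas phase. The blind forecast of -28.0 kcal/mol for the reaction energy in electronic energy between the separate, relaxed molecules of the two sides at ωB97M-V/def2-TZVP//B3LYP-D3(BJ)/def2-SVP in the gas phase turned out 8.8 kcal/mol too high.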